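Which bonds are new, and which double bonds are gone, in the step `C1[CH:7]=[CH:3][CH:6]=[CH:2]1.[CH2:5]=[S:1]>>C1[C@H:7]2[CH:3]=[CH:6][C@@H:2]1[S:1][CH2:5]2`? The step drawn here, read from left to right, is a hetero-Diels-Alder reaction of a diene with a thiocarbonyl compound. On the diene, the end carbons C7 and C2 each carry one hydrogen, and both are bonded to the unlabelled methylene carbon of the ring; the inner carbons C3 and C6, next to them, each carry one hydrogen as well. The diene is a five-membered carbon ring. On the thiocarbonyl compound, C5 carries two hydrogens and is doubly bonded to S1, which bears no further group. On the product side stands a bicyclic thioether: a six-membered ring that holds one sulfur and five carbons, spanned by a one-carbon methylene bridge. C7-C5 forms and C2-S1 forms. Each of C7-C3, C6-C2 and C5-S1 drops to a single bond. C3-C6 rises to a double bond. All energies are electronic energies in the gas phase; each reaction energy is taken between the separate, relaxed molecules of the two sides; the two levels differ in how the energy is computed, not in the structures: the geometries are those of B3LYP-D3(BJ)/def2-SVP. From M06-2X/def2-TZVP to ωB97M-V/def2-TZVP this step's reaction energy goes from -35.3 kcal/mol to -36.8 kcal/mol, a shift of -1.5 kcal/mol. Among the 160 steps counted for this class, the same change of level shifts the reaction energy by -2.8 kcal/mol in the median, by -4.3 kcal/mol to -1.4 kcal/mol in eight of ten; among those counted, this step lies inside that span. For a further step in this class, take 2.8 kcal/mol off its reaction energy at M06-2X/def2-TZVP to estimate the one at ωB97M-V/def2-TZVP; 1.5 kcal/mol is the margin (how far that span reaches from its median); the margin tells how well the one level can stand in for the other in this class, not how accurate either is; in this class the margin exceeds half of the median shift (1.5 kcal/mol against 2.8 kcal/mol): eight of ten counted steps shift the same way, by anything from -4.3 kcal/mol to -1.4 kcal/mol, so the rule gives the direction rather than the size. Worked on this step, -35.3 kcal/mol less 2.8 kcal/mol makes -38.1 kcal/mol; the calculation at ωB97M-V/def2-TZVP has -36.8 kcal/mol; the two values lie 1.3 kcal/mol apart, inside the margin; if the 2.8 kcal/mol is left out, the gap comes to 1.5 kcal/mol.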